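Look at the groups on the reacting atoms in `C[C:2](C)=[N:4]/[CH:9]=[C:3](\N)O>>C[C:2]1(C)[N:4]=[CH:9][C:3]1(N)O`: two methyl groups on C2, an amino group and a hydroxyl group on C3, one hydrogen on C9, and no hydrogen on N4. In this step a carbon-carbon bond forms, a carbon-nitrogen single bond becomes a double bond, a carbon-carbon double bond becomes a single bond and a carbon-nitrogen double bond becomes a single bond; the steps of its class, steps that start from one molecule, taken from a public data set and computed anew, all share this pattern of bonds between the same elements. In the steps of one class the same bonds change and the same ones share an atom; the members have at most 10 non-hydrogen atoms. What is the reactant? It is one open chain running C2, N4, C9, C3, with a carbon-nitrogen double bond between C2 and N4, a single bond between N4 and C9, and a carbon-carbon double bond between C9 and C3. Which atoms have to meet? The two ends of that chain, C2 and C3, each of them carrying two substituents. C3-C2 forms. C3-C9 drops to a single bond. C9-N4 rises to a double bond. C2-N4 drops to a single bond. And what do you find at the saddle point? The reacting atoms C2, N4, C9 and C3 form a ring of four atoms there. What comes out? A four-membered ring closed by the new carbon-carbon bond, with its one double bond between N4 and C9. C2 now bears two methyl groups, N4 and C3, while C3 bears the amino group, the hydroxyl group, C2 and C9. The geometries come from B3LYP-D3(BJ)/def2-SVP; the barriers, electronic energies in the gas phase, count from the minimum at the reactant end of the path. At M06-2X/def2-TZVP this step's barrier is 50.4 kcal/mol, at ωB97M-V/def2-TZVP 48.1 kcal/mol: a move by -2.3 kcal/mol. The class's own record, 289 steps computed alike: a median move of -2.1 kcal/mol, eight of ten from -2.8 kcal/mol to -1.5 kcal/mol: this step lies inside that span. For a next step of this class computed alike: add the class's median to the barrier at M06-2X/def2-TZVP and allow for 0.7 kcal/mol: in eight of ten or more of these steps the sum lay that near the barrier at ωB97M-V/def2-TZVP. With nothing added this step's barriers at M06-2X/def2-TZVP and at ωB97M-V/def2-TZVP lie 2.3 kcal/mol apart; once the median is added the distance is 0.2 kcal/mol (the sum: 48.3 kcal/mol): within the allowance. The 289 steps counted include this step.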